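Which bonds have to be made and broken to get from left to right in `c1cc([C:4]([CH:7]=[CH2:6])=[N+:8]=[N-:2])co1>>c1cc([C:4]2=[CH:7][CH2:6][N:2]=[N:8]2)co1`?

Start with the one bond that has to be made: C6-N2, which joins the terminal carbon of the vinyl group to the terminal nitrogen of the diazo group. No bond is drawn as breaking outright. Three bonds change their order instead: C6-C7 and C4-N8 drop to single bonds and C7-C4 rises to a double bond.

The step drawn here, read from left to right, is a 1,5-electrocyclisation of a vinyldiazo compound to a 3H-pyrazole.

Now look at what sits at each reacting atom in the reactant. C4 carries no hydrogen. It bears three things: the diazo nitrogens, the vinyl group and a furan ring. The furan ring is attached through a ring carbon that is not bonded to the ring oxygen. Its atoms carry no labels, and none of its bonds is among those that change. In the diazo group, N8 is the inner nitrogen, with a formal positive charge, and N2 is the terminal one, with a formal negative charge. In the vinyl group, C7 bears one hydrogen and C6 bears two, which makes C6 a methylene end.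

Read the chain from one end to the other: N2, N8, C4, C7, C6. That is five atoms in a row, and the two end atoms are the ones that join, so a ring closes.

The product is a five-membered ring of three carbons and two adjacent nitrogens, drawn with no formal charges. Its new features are the ring methylene C6 bonded to N2 and the ring double bond C7-C4, with the furan ring on C4.

On geometries from B3LYP-D3(BJ)/def2-SVP throughout: electronic energies in the gas phase, with barriers from the reactant at its lowest located minimum. This step's barrier is 23.5 kcal/mol at B3LYP-D3(BJ)/def2-SVP and 23.5 kcal/mol at B3LYP-D3(BJ)/def2-TZVP: it moves by 0.0 kcal/mol. Over 54 steps of the class, computed alike, that change has a median of 0.0 kcal/mol; its middle eight tenths run from -0.8 kcal/mol to +0.2 kcal/mol: this step lies inside that span. A small median move, 0.0 kcal/mol: what counts on a next step of this class computed alike is the allowance, 0.8 kcal/mol around the barrier at B3LYP-D3(BJ)/def2-SVP with the median added: it held in eight of ten or more of these steps. For this step too the sum came within the allowance: 23.5 kcal/mol, 0.0 kcal/mol from its barrier at B3LYP-D3(BJ)/def2-TZVP; with nothing added the two barriers lie 0.0 kcal/mol apart; this step is itself among the 54 steps counted.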